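The question is how high the barrier of the step `C=C[N:9]=[N+:3]=[N-:1].C[C:2](CO)=[CH2:8]>>C=C[N:9]1[N:3]=[N:1][CH2:8][C@@:2]1(C)CO` stands and what its transition state looks like. The forecaster could see the structures, the bonds that change, the level and the medium; it could see no number of the calculation.

The step drawn here, read from left to right, is a 1,3-dipolar cycloaddition of an azide to an alkene.

In the terms of this answer, partner A is `C=C[N:9]=[N+:3]=[N-:1]`, which bears N1, N3 and N9, and partner B is `[CH2:8]=[C:2](C)CO`, which bears C2 and C8. In partner A the chain N9, N3, N1 carries a vinyl group on N9. In partner B the carbon C2 bears a methyl group and a hydroxymethyl group, and C8 is the methylene end of the double bond. The new bonds N9-C2 and N1-C8 close a five-membered ring made of N9, N3, N1, C8 and C2. In the product as drawn, N9-N3 and C2-C8 each drop to a single bond.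

The forecaster began with the height of the barrier. It reasoned that neither partner would be strongly polarized. The forecaster thought that the vinyl group on N9 should make the azide slightly less reactive as a dipole. It expected the two substituents on C2 to get in the way of the forming N9-C2 bond. The forecaster inferred a figure for the barrier from these points.

The lengths came next. The forecaster expected N1-C8 to be the shorter forming bond at the transition state, since C8 would be open to attack and since it mistook the terminal nitrogen for the more nucleophilic end, which in an azide is the substituted nitrogen, here N9. N9-C2 was thought to be the longer one, at the substituted carbon. For the look of the transition state, the forecaster reasoned that the azide would be bent from linearity to a large degree while both forming bonds would still be long. It concluded that the transition state would be central.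

The answer from the calculation starts with the shape of the path: the path runs in one stage. Between the frontier orbitals of the two partners, the gap from the HOMO of partner B to the LUMO of partner A at B3LYP-D3(BJ)/def2-SVP, 5.8 eV, is smaller than the gap from the HOMO of partner A to the LUMO of partner B at B3LYP-D3(BJ)/def2-SVP, 7.0 eV.

Energies need a stated convention. The setting, unless another is named: electronic energy, ωB97M-V/def2-TZVP//B3LYP-D3(BJ)/def2-SVP, the gas phase, with a barrier measured from the separated molecules. The climb to the saddle point can be split by partner. The 22.0 kcal/mol of electronic energy to distort partner A, the 9.6 kcal/mol of electronic energy to distort partner B and the electronic interaction energy of -16.8 kcal/mol between them add up to the barrier of 14.8 kcal/mol in electronic energy above the separated molecules at B3LYP-D3(BJ)/def2-SVP in the gas phase. The barrier asked for in the question comes out as a 21.4 kcal/mol barrier above the separated molecules, in electronic energy at ωB97M-V/def2-TZVP//B3LYP-D3(BJ)/def2-SVP in the gas phase. The blind forecast of 24.0 kcal/mol for the barrier in electronic energy above the separated molecules at ωB97M-V/def2-TZVP//B3LYP-D3(BJ)/def2-SVP in the gas phase came out 2.6 kcal/mol too high. The whole step comes to a -33.7 kcal/mol reaction energy between the separate, relaxed molecules of the two sides, in electronic energy at ωB97M-V/def2-TZVP//B3LYP-D3(BJ)/def2-SVP in the gas phase.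

Now to the geometry of the saddle point, which carries a single imaginary frequency of 366i cm-1. Along that mode, N9-C2 makes up 35% of the stretching of the two forming bonds in the imaginary mode, and N1-C8 makes up 65% of the stretching of the two forming bonds in the imaginary mode. The optimised structure has N1-C8 measuring 2.10 Å at the transition state. For this distance, the forecast of 2.15 Å for N1-C8 came out 0.05 Å too long, which counts as a hit. The other forming bond appears as N9-C2 measuring 2.20 Å. The forecast of 2.35 Å for N9-C2 came out 0.15 Å too long, which counts as a hit. For comparison, the closed ring has N9-C2 measuring 1.48 Å at the product end of the path and N1-C8 measuring 1.48 Å.

The last part of the question is the look of the transition state. By bond order is meant the Wiberg bond order in the IAO basis, by charge the IAO charge, at B3LYP-D3(BJ)/def2-SVP. The four atoms that meet can each be read at both ends of this stretch of the path. For N9 the path shows -0.26 e on N9 at the reactant end of the path and then -0.19 e on N9 at the transition state. For N1 it shows -0.16 e on N1 at the reactant end of the path and then -0.14 e on N1 at the transition state. On the alkene side, C2 has 0.01 e on C2 at the reactant end of the path and then 0.06 e on C2 at the transition state. Its neighbour C8 has -0.33 e on C8 at the reactant end of the path and then -0.31 e on C8 at the transition state.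

The forming bonds appear as N9-C2 with a bond order of 0.28 and N1-C8 with a bond order of 0.39. Within the azide chain and the alkene unit, the saddle point has N9-N3 with a bond order of 1.38, C2-C8 with a bond order of 1.51 and N3-N1 with a bond order of 2.08. Measured against the whole path, N9-C2 has made 30% of its change in bond order, and N1-C8 has made 39% of its change in bond order. On average the two forming bonds stand at 34% of their change in bond order. The blind forecast that the transition state would be central does not hold: the transition state is early.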